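`CCOC[C:4]#[CH:3].C[S:8][OH:6]>>CCOC/[CH:4]=[CH:3]/[S@:8](C)=[O:6]`

`CC(C)(C)OC[C:4]#[CH:3].C[S:8][OH:6]>>CC(C)(C)OC/[CH:4]=[CH:3]/[S@:8](C)=[O:6]`

The two reactions shown share their class: either one, taken from left to right as drawn, is a syn addition of a sulfenic acid to an alkyne over five centres, giving the vinyl sulfoxide.

The ethoxy member and the tert-butoxy member start from the same sulfenic acid, with a methyl group on S8 and the hydrogen H6 on O6, and each pairs it with a terminal alkyne. On the left-hand side of each reaction stand two separate molecules: that acid and an alkyne whose C4 carries a methylene carbon with an ether oxygen on it. On the right-hand side stands one molecule, the vinyl sulfoxide. The right-hand side has two bonds that the left-hand side lacks: C4-H6, which puts the acid's hydrogen on the inner alkyne carbon, and C3-S8, which ties sulfur to the terminal carbon. O6-H6 breaks. C4-C3, drawn triple on the left-hand side, is a double bond on the right-hand side, and the sulfur-oxygen bond, drawn single in the acid, is drawn double in the sulfoxide.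

The one change from member to member is the group on the methylene carbon: an ethoxy group in the ethoxy member, a tert-butoxy group in the tert-butoxy member. On both sides of each reaction, that methylene carbon is bonded to C4. The group sits on no atom whose bonds change, but on a neighbour of one.

Neither the kind of energy nor the level changes: each number is an electronic reaction energy at B3LYP-D3(BJ)/def2-SVP; the same structures, those optimised in the gas phase, are used in both media; both reaction energies are defined alike: the difference between the separate, relaxed molecules of the two sides, with the left-hand side subtracted; lower means further towards the negative; at 1.0 kcal/mol or less apart, two reaction energies are too close to call.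

In the gas phase the ethoxy member shows a reaction energy of -27.7 kcal/mol, the tert-butoxy member one of -29.0 kcal/mol: the tert-butoxy member is lower in reaction energy by 1.3 kcal/mol.

The ethoxy member has a reaction energy of -27.4 kcal/mol in a conductor-like polarizable continuum model of acetonitrile, the tert-butoxy member one of -28.3 kcal/mol; neither is named as the lower, since 0.9 kcal/mol is too close to call.

The difference, the tert-butoxy member's reaction energy less the ethoxy member's, is itself a reaction energy: that of a formal exchange, the tert-butoxy member's reaction run forwards and the ethoxy member's run backwards.

Between the gas phase and the conductor-like model of acetonitrile the shifts in reaction energy are +0.3 kcal/mol for the ethoxy member, +0.7 kcal/mol for the tert-butoxy member; the difference between the two changes by 0.4 kcal/mol, from -1.3 kcal/mol to -0.9 kcal/mol.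

The count for this class covers 217 pairs built from 172 reactions: 0.5 kcal/mol is the median size of a difference's change, 0.7 kcal/mol that of a reaction energy's shift; in eight pairs out of ten the change is 0.9 kcal/mol or less; 144 pairs can be ranked in the gas phase, and in the conductor-like model of acetonitrile the ranking is unchanged in 133, reversed in none and lost, as too close, in 11; that count includes this pair.

If the pair is a new one of this class, estimate the difference in the conductor-like model of acetonitrile by the one in the gas phase; eight times out of ten the two lie within 0.9 kcal/mol; in 133 of the 144 ranked pairs the lower member stays the same; single reaction energies are shifted more, but less than twice as much: 0.7 kcal/mol against 0.5 kcal/mol in the median; what is measured is the change of medium, not the error of the continuum model.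

In this pair the difference changes by 0.4 kcal/mol, within the rule's 0.9 kcal/mol; in the gas phase the lower reaction energy belongs to the tert-butoxy member; in the conductor-like model of acetonitrile the call is too close.

How often such an estimate holds was counted on some computed cases of the class; for further cases it may hold less often.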